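Question: for the shift of one hydrogen between two neighbouring ring carbons of `c1cn[nH]c1`, what does the barrier come to at each of the levels applied to one set of optimised structures?

Answer. The reactant, written with labels as `c1[cH:7][cH:4][n:5][nH:2]1`, is a ring of five atoms: three carbons and two nitrogens that stand side by side. N2 carries a hydrogen and N5 carries none. C4 is bonded to N5 and to C7, and each of these two carbons bears one hydrogen. H7 is the hydrogen on C7. In the product `C1=[C+:7][CH2:4][N-:5][NH:2]1` the ring atoms are joined as they were, but the former H7 now stands on C4, which holds two hydrogens. C7 has no hydrogen left and is drawn with a positive formal charge, while N5 is drawn with a negative one. Read off the drawings, C7-H7 breaks and C4-H7 forms, in the same step. The whole change is `c1[cH:7][cH:4][n:5][nH:2]1>>C1=[C+:7][CH2:4][N-:5][NH:2]1`.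

The saddle point and the minima on both sides were optimised at B3LYP-D3(BJ)/def2-SVP; every other level enters as a single point on these structures. Two things are open. How high is the barrier at the level of the optimisation? What does each of the other levels give for it?

On the convention for the energies: what follows is electronic energy at B3LYP-D3(BJ)/def2-SVP in the gas phase wherever nothing else is named, with each barrier counted from the minimum at the reactant end of the path.

For the climb to the saddle point, with the saddle point and the minima on both sides kept as optimised at B3LYP-D3(BJ)/def2-SVP, the barrier in electronic energy above the minimum at the reactant end of the path in the gas phase comes to 88.0 kcal/mol at B3LYP-D3(BJ)/def2-SVP, 88.0 kcal/mol at B3LYP/def2-SVP, 87.6 kcal/mol at M06-2X/def2-TZVP and 85.8 kcal/mol at ωB97M-V/def2-TZVP.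

The reaction energy is a separate matter. At the level of the optimisation the hydrogen shift has a reaction energy of 83.7 kcal/mol in electronic energy between the minima at the two ends of the path at B3LYP-D3(BJ)/def2-SVP in the gas phase. With the dispersion term left out, the same step has a reaction energy of 83.7 kcal/mol in electronic energy between the minima at the two ends of the path at B3LYP/def2-SVP//B3LYP-D3(BJ)/def2-SVP in the gas phase. The next level yields a reaction energy of 84.6 kcal/mol in electronic energy between the minima at the two ends of the path at M06-2X/def2-TZVP//B3LYP-D3(BJ)/def2-SVP in the gas phase. From the remaining one comes a reaction energy of 82.3 kcal/mol in electronic energy between the minima at the two ends of the path at ωB97M-V/def2-TZVP//B3LYP-D3(BJ)/def2-SVP in the gas phase.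

Now the shifts of the barrier against the level of the optimisation, in the same order of levels. As for the dispersion term, at B3LYP-D3(BJ)/def2-SVP, in electronic energy, the D3(BJ) dispersion term moves the barrier, counted from the minimum at the reactant end of the path, by 0.1 kcal/mol, which counts as about the same. Next, in electronic energy in the gas phase, the change from B3LYP-D3(BJ)/def2-SVP to M06-2X/def2-TZVP//B3LYP-D3(BJ)/def2-SVP moves the barrier, counted from the minimum at the reactant end of the path, by 0.3 kcal/mol, which counts as about the same. Finally, in electronic energy in the gas phase, the change from B3LYP-D3(BJ)/def2-SVP to ωB97M-V/def2-TZVP//B3LYP-D3(BJ)/def2-SVP lowers the barrier, counted from the minimum at the reactant end of the path, by 2.1 kcal/mol.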